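In `[H]/N=[C:1](/C(N)=O)[NH:2][C:4](O)=[O:5]>>[H]/N=[C:1](/C(N)=O)[O:5]/[C:4](O)=[N:2]/[H]` the bond to make is C1-O5 and the bond to break is N2-C1. A carbon-oxygen bond forms, a carbon-nitrogen bond breaks, a carbon-nitrogen single bond becomes a double bond and a carbon-oxygen double bond becomes a single bond: this pattern the step shares with the other members of its class, steps that start from one molecule, all from two public data sets, all recomputed alike. For the class it counts which bonds change and which of them share an atom, nothing else in the molecule; no member has more than 10 non-hydrogen atoms.

What does the reactant carry at these atoms? It is an open chain with no ring. C1 has a double bond to an imine nitrogen that bears one hydrogen, a single bond to the carbon of a primary amide group, and a single bond to N2. N2 bears one hydrogen and links C1 to C4. C4 is bound to three heteroatoms: N2, O5 by its double bond, and the oxygen of a hydroxyl group.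

What happens among the reacting atoms? N2-C4 rises to a double bond and C4-O5 drops to a single bond. At the saddle point C1, N2, C4 and O5 form a ring of four atoms.

What is new in the product? It is an open-chain isomer of the reactant. O5 now bridges C1 and C4, and C1 bears this oxygen where N2 stood. N2 bears one hydrogen and is bound to C4 alone, by a double bond.

How high is the barrier of this step?

Gas phase, electronic energies, barriers from the minimum at the reactant end of the path; the geometries come from B3LYP-D3(BJ)/def2-SVP. Between M06-2X/def2-TZVP and ωB97M-V/def2-TZVP this step's barrier moves by -1.6 kcal/mol: from 65.1 kcal/mol to 63.5 kcal/mol. The class's own record, 122 steps computed alike: a median move of -2.3 kcal/mol, eight of ten from -3.6 kcal/mol to -1.6 kcal/mol: this step lies at the upper edge of that span. In eight of ten or more of these steps the class's median, added to the barrier at M06-2X/def2-TZVP, gave the barrier at ωB97M-V/def2-TZVP to within 1.3 kcal/mol: on a next step of the class computed alike allow for that much. With nothing added this step's barriers at M06-2X/def2-TZVP and at ωB97M-V/def2-TZVP lie 1.6 kcal/mol apart; the sum with the median, 62.8 kcal/mol, is 0.7 kcal/mol off, within the allowance. This step belongs to the 122 steps counted.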